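You have a fluorophenyl group on one bridgehead carbon and a single hydrogen on the other, with two methylene groups forming the bridge between them: `Fc1ccccc1[C@:5]12[CH:8]=[CH:1][C@H:4]([CH:10]=[CH:6]1)[CH2:11][CH2:3]2>>Fc1ccccc1-[c:5]1[cH:8][cH:1][cH:4][cH:10][cH:6]1.[CH2:11]=[CH2:3]`. As drawn, from left to right, this step is a retro-Diels-Alder loss of an alkene from a bicyclooctadiene to an arene.

What is the molecule on the left? It is a bicyclic molecule with C5 and C4 as its bridgeheads, linked by three bridges of two carbons each. C8 and C1 form one bridge and are joined by a double bond. C6 and C10 form the second, also joined by a double bond. C3 and C11 form the third, joined by a single bond.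

What sits on these atoms? C5 has bonds to C8, C6 and C3, and its fourth bond goes to the fluorophenyl ring, whose fluorine stands on the ring carbon next to the point of attachment. C4 has bonds to C1, C10 and C11, and it carries one hydrogen. C3 and C11 carry two hydrogens each.

Which bonds are gone on the right? C5-C3 breaks, and C4-C11 breaks. Which bonds are new? No new pair of atoms is joined, but C11-C3 rises to a double bond. That pair of carbons is the first product, ethene. The second product is a biaryl: C5, C8, C1, C4, C10 and C6 make up a benzene ring, joined through C5 to the fluorophenyl ring.

By reaction energy is meant the difference between the separate, relaxed molecules of the two sides; both levels are run on one set of geometries, from B3LYP-D3(BJ)/def2-SVP; the energies are electronic, in the gas phase. From M06-2X/def2-TZVP to ωB97M-V/def2-TZVP this step's reaction energy goes from -4.8 kcal/mol to -1.3 kcal/mol: a shift of +3.5 kcal/mol. In this class, with 149 steps counted, the same change of level shifts the reaction energy by +3.3 kcal/mol in the median, by +2.9 kcal/mol to +3.8 kcal/mol in eight of ten; among those counted, this step lies inside that span. On a further step of the class, add 3.3 kcal/mol to its reaction energy at M06-2X/def2-TZVP to estimate the one at ωB97M-V/def2-TZVP, give or take 0.5 kcal/mol, that span's farthest reach from its median; the margin is on the shift between the two levels alone, not on how accurate either level is. On this step: -4.8 kcal/mol plus 3.3 kcal/mol gives -1.5 kcal/mol; the calculation at ωB97M-V/def2-TZVP has -1.3 kcal/mol, a gap of 0.2 kcal/mol, inside the margin.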